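Start with what sits on the reacting atoms, and keep your eye on the methyl groups. In `C[C:8]1=[N+:7]([O-:2])CCC1`, C8 carries a methyl group and is double-bonded to N7, N7 carries the formal plus charge and O2 the formal minus charge, and three methylene groups run from N7 round to C8 to close a five-membered ring. Now take `C/[CH:5]=[CH:3]/C`: C5 and C3 share a double bond, each carries one methyl group and one hydrogen, and the two methyl groups stand trans.

What has to happen between these two molecules? Here is the change as drawn: `C[C:8]1=[N+:7]([O-:2])CCC1.C/[CH:5]=[CH:3]/C>>C[C@@:8]12CCC[N:7]1[O:2][C@H:3](C)[C@H:5]2C`. Two bonds form, C8-C5 and O2-C3. C8-N7 drops to a single bond, and C5-C3 drops to a single bond. In the product, O2, N7, C8, C5 and C3 make up a new five-membered ring, which shares N7 and C8 with the old ring. C8 now bears its methyl group, N7, C5 and a ring methylene, and C5 and C3 each keep their methyl group.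

So where is the fork? Both paths make these same two bonds between the same pairs of atoms. Path 2 ends in `C[C@@H:5]1[C@@H:3](C)[O:2][N:7]2CCC[C@@:8]12C` and path 1 in `C[C@@H:5]1[C@@H:3](C)[O:2][N:7]2CCC[C@:8]12C`. Compare the two structures and you find one difference, the configuration at C8.

What would you say from the drawings alone? The forecaster reasoned that the two paths would differ in which face of the ring the partner approaches. The forecaster judged that the decisive contact would lie at the forming C8-C5 bond. It pictured the substituents on those two carbons as nearly eclipsed. On path 2 the methyl group on C5 should eclipse the methyl group on C8, and that should be the worst contact of its kind. On path 1 the methyl group on C5 should meet a ring methylene tied back into the ring, and that contact should be milder. The forecaster thought that the contacts of the methyl group on C3 would be remote ones. It judged that neither partner had a polar or conjugating group that could override this. The forecaster expected that path 1 would have the lower barrier, and it guessed a size for the gap.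

What follows is electronic energy at ωB97M-V/def2-TZVP on geometries from B3LYP-D3(BJ)/def2-SVP in the gas phase, with each barrier counted from the separated molecules, wherever nothing else is named. On the order of the two barriers, the blind forecast that path 1 would have the lower barrier holds: the barrier in electronic energy above the separated molecules at ωB97M-V/def2-TZVP//B3LYP-D3(BJ)/def2-SVP in the gas phase on path 2, 20.0 kcal/mol, is higher than that on path 1, 16.9 kcal/mol. The blind forecast of 1.5 kcal/mol for the gap by which path 1 would lie below the other, both barriers taken in electronic energy above the separated molecules at ωB97M-V/def2-TZVP//B3LYP-D3(BJ)/def2-SVP in the gas phase, came out 1.6 kcal/mol too small, which counts as a hit.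

What does that leave at the fork? Path 1 is favoured over path 2, of the paths computed, and the barrier in electronic energy above the separated molecules at ωB97M-V/def2-TZVP//B3LYP-D3(BJ)/def2-SVP in the gas phase of path 2 lies 3.1 kcal/mol above that of path 1. And the two products? The reaction energy in electronic energy between the separate, relaxed molecules of the two sides at ωB97M-V/def2-TZVP//B3LYP-D3(BJ)/def2-SVP in the gas phase on path 1, -30.2 kcal/mol, and that on path 2, -30.6 kcal/mol, are about the same.

Now go to the two transition states, path 2 and then path 1. The bond orders are of Wiberg's kind, in the IAO basis and the charges are IAO charges, at B3LYP-D3(BJ)/def2-SVP. How far has each new bond come? At the transition state of path 2, C8-C5 and O2-C3 are about equally far along. At the transition state of path 1, C8-C5 and O2-C3 are about equally far along. And where does each transition state stand along its path? The transition state of path 2 is early, while the transition state of path 1 is central. What about the distances and charges at the reacting atoms? The two paths are about the same in the C8-C5 distance, the O2-C3 distance, the charge on C8, the charge on O2, the charge on C5 and the charge on C3, all at the transition state.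

And the method that gave the geometries, what does it put on the two barriers? The barrier in electronic energy above the separated molecules at B3LYP-D3(BJ)/def2-SVP in the gas phase on path 1, 12.1 kcal/mol, is lower than that on path 2, 14.6 kcal/mol.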